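`CC(C)(C)[S@:2](=[O:7])[S:4][CH2:3]C#N`

Let us put a ring of five atoms on the board: at the saddle point, H3, C3, S4, S2 and O7 stand in one ring, and in that ring the bonds change. The reaction as drawn is `CC(C)(C)[S@:2](=[O:7])[S:4][CH2:3]C#N>>CC(C)(C)[S:2][OH:7].N#C[CH:3]=[S:4]`. On the left, S2 carries the tert-butyl group, bears O7 and is joined to S4; S4 is joined to C3, which carries the cyano group and H3. Reading across to the right, we see H3 pass from C3 to O7: H3-C3 breaks and H3-O7 forms. S4-S2 breaks as well, C3-S4 rises to a double bond, and S2-O7 drops to a single bond. The step drawn here, read from left to right, is a syn elimination of a thiosulfinate over five centres, giving a thiocarbonyl compound and a sulfenic acid.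

The saddle point and the minima on both sides are optimised at B3LYP-D3(BJ)/def2-SVP, and every other level we use is a single point on those geometries. Three questions go on the board. How high is the barrier at the level of the geometry? What do the other levels give for the same structures? And how far does each of them stand from the geometry's own level?

One convention for all that we write down: the level is B3LYP-D3(BJ)/def2-SVP in the gas phase, the energies are given in electronic energy and a barrier is counted from the reactant at its lowest located minimum, unless something else is named. Our starting value is a barrier that comes to 14.5 kcal/mol in electronic energy above the reactant at its lowest located minimum at B3LYP-D3(BJ)/def2-SVP in the gas phase. Keeping the same basis set, we write down a barrier that comes to 13.8 kcal/mol in electronic energy above the reactant at its lowest located minimum at B3LYP/def2-SVP//B3LYP-D3(BJ)/def2-SVP in the gas phase. Next on the board stands a barrier that comes to 20.0 kcal/mol in electronic energy above the reactant at its lowest located minimum at PBE0-D3(BJ)/def2-TZVP//B3LYP-D3(BJ)/def2-SVP in the gas phase. Beside it we write a barrier that comes to 20.9 kcal/mol in electronic energy above the reactant at its lowest located minimum at M06-2X/def2-TZVP//B3LYP-D3(BJ)/def2-SVP in the gas phase. The remaining column holds a barrier that comes to 23.3 kcal/mol in electronic energy above the reactant at its lowest located minimum at ωB97X-D/def2-TZVP//B3LYP-D3(BJ)/def2-SVP in the gas phase.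

Now we turn to the two ends of the reaction, in the same order of columns. Our starting column has a reaction energy of 22.9 kcal/mol in electronic energy between the separate, relaxed molecules of the two sides at B3LYP-D3(BJ)/def2-SVP in the gas phase. The next one has a reaction energy of 14.6 kcal/mol in electronic energy between the separate, relaxed molecules of the two sides at B3LYP/def2-SVP//B3LYP-D3(BJ)/def2-SVP in the gas phase. Then we enter a reaction energy of 33.1 kcal/mol in electronic energy between the separate, relaxed molecules of the two sides at PBE0-D3(BJ)/def2-TZVP//B3LYP-D3(BJ)/def2-SVP in the gas phase. Beside it goes a reaction energy of 25.5 kcal/mol in electronic energy between the separate, relaxed molecules of the two sides at M06-2X/def2-TZVP//B3LYP-D3(BJ)/def2-SVP in the gas phase. The remaining column holds a reaction energy of 27.7 kcal/mol in electronic energy between the separate, relaxed molecules of the two sides at ωB97X-D/def2-TZVP//B3LYP-D3(BJ)/def2-SVP in the gas phase.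

That leaves the shifts of the barrier against the geometry's own level, and we begin with the dispersion term: at B3LYP-D3(BJ)/def2-SVP, in electronic energy, the D3(BJ) dispersion term moves the barrier, counted from the reactant at its lowest located minimum, by 0.7 kcal/mol: the two values count as about the same. Turning to the next column, set against B3LYP-D3(BJ)/def2-SVP, PBE0-D3(BJ)/def2-TZVP//B3LYP-D3(BJ)/def2-SVP raises the barrier, counted from the reactant at its lowest located minimum, by 5.5 kcal/mol; both barriers are in electronic energy in the gas phase. Beside that, set against B3LYP-D3(BJ)/def2-SVP, M06-2X/def2-TZVP//B3LYP-D3(BJ)/def2-SVP raises the barrier, counted from the reactant at its lowest located minimum, by 6.4 kcal/mol; both barriers are in electronic energy in the gas phase. And for the remaining column, set against B3LYP-D3(BJ)/def2-SVP, ωB97X-D/def2-TZVP//B3LYP-D3(BJ)/def2-SVP raises the barrier, counted from the reactant at its lowest located minimum, by 8.8 kcal/mol; both barriers are in electronic energy in the gas phase.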